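Student: How high is the barrier for `COc1c(OC[C@@H](O)C[N:2](CCC)CCC[CH2:3][Br:6])cc2C(=O)[C@@H](C)OCc2c1>>C1c2cc(c(cc2C(=O)[C@H](O1)C)OC[C@H](C[N+:2]1(CCC[CH2:3]1)CCC)O)OC.[Br-:6]`, and how long are the two changing bonds at its transition state?

Tutor: A blind forecaster thought that the lone pair of N2 would attack C3 from the back as bromide left. The drawing shows a ring closure in which an amine drives out bromide from its own chain. The product holds a five-membered ring with a formal positive charge on its nitrogen, and bromide stands apart as an anion.

The forecaster reasoned that a neutral molecule would become a separated cation and anion, and that nothing would pay for that charge separation in the gas phase. The forecaster judged that the transition state should be strongly polar and fairly late, with the carbon-bromine bond substantially stretched and the new bond to nitrogen incomplete.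

The forecaster argued that several features should ease the barrier. Closing a five-membered ring should cost little entropy, and the tether should allow a nearly collinear approach. It reasoned that the amine would be fairly basic and that bromide would be a good leaving group. The hydroxyl group on the side chain might swing round to the developing bromide and give real stabilization in the gas phase, though a weak contact with nitrogen in the reactant could offset part of that gain. The forecaster concluded that the penalty and these aids should balance in a single estimate of the barrier. It argued that the ring tether should keep the forming bond from being any shorter, while poor charge stabilization in the gas phase should keep the transition state late.

Now to the calculation. Both energies and geometries were computed with OrbMol v2, which is a neural network potential. Energies are gas-phase free energy (1 atm, 298 K, low modes treated after Grimme), measured from the path's first minimum.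

For the height of the step, the computation gives a barrier that comes to 25.8 kcal/mol. The blind forecast of 23.0 kcal/mol for the barrier turned out 2.8 kcal/mol too low. Next comes a reaction energy that comes to 11.1 kcal/mol between the two end minima, with the products together as an ion pair. The path was followed from one initial conformer.

Now the geometry. Wiberg bond orders are those of GFN2-xTB. The two bonds that change carry an N2-C3 bond order of 0.33 at the saddle point and a C3-Br6 bond order of 0.54. These bond orders put the transition state earlier than the fairly late one that was forecast.

C3-Br6 breaks in this step. The optimised structures give C3-Br6 of length 1.96 Å at the reactant end of the path and a C3-Br6 distance of 2.52 Å in the transition state. The guess of 2.60 Å for C3-Br6 lay 0.08 Å too long.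

N2-C3 forms in this step. The computed structures show N2-C3 measuring 1.53 Å at the product end of the path and an N2-C3 distance of 2.07 Å at the saddle point. The forecast of 2.08 Å for N2-C3 lay 0.01 Å too long. The potential imitates ωB97M-V/def2-TZVPD. The reaction energy is uphill only because nothing solvates the ions in the gas phase: in a polar solvent such a ring closure runs downhill, to the ammonium salt.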